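`Fc1cccc([N:6]=[N+:4]=[N-:7])c1.N#CC[CH:1]=[CH2:5]`

The ring in which the bonds change holds five atoms: N6, N4 and N7 of the azide, C1 and C5 of the alkene. The step as drawn is `Fc1cccc([N:6]=[N+:4]=[N-:7])c1.N#CC[CH:1]=[CH2:5]>>N#CC[C@H:1]1[N:6](c2cccc(F)c2)[N:4]=[N:7][CH2:5]1`. As drawn, from left to right, this step is a 1,3-dipolar cycloaddition of an azide to an alkene.

On the left, N6 carries the aryl ring, whose fluorine stands meta to the azide; N4 bears the formal positive charge and N7 the formal negative charge. In the alkene, C1 carries the cyanomethyl group and C5 is a methylene end. On the right, the ring runs C1, N6, N4, N7, C5 and back to C1, with the aryl ring on N6 and the cyanomethyl group on C1, which is drawn as a stereocentre. Two bonds form, N6-C1 and N7-C5. N6-N4 drops to a single bond, and C1-C5 drops to a single bond. N4 gains no new partner in the drawing: it stays between N6 and N7. The cyano group and the fluorine stand outside the ring, with their bonds drawn alike on both sides. What the drawing leaves open is how much energy this change costs, where on the path its highest point lies, and how far the bonds have come there.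

For the energies below, the level is B3LYP-D3(BJ)/def2-SVP in the gas phase, the energies are given in electronic energy and a barrier is counted from the complex of the two partners, unless something else is named. By bond order is meant the Wiberg bond order in the IAO basis, by charge the IAO charge. The bonds to look at along the path are N6-C1 and N7-C5. 4% of the way along the stretch of the path in which the bonds change, the electronic energy at B3LYP-D3(BJ)/def2-SVP in the gas phase lies 8.9 kcal/mol above the complex of the two partners; N6-C1 measures 2.55 Å (bond order 0.06), N7-C5 measures 2.56 Å (0.06).

How high is the barrier that the path has to cross? The calculation gives an 18.9 kcal/mol barrier in electronic energy above the complex of the two partners at B3LYP-D3(BJ)/def2-SVP in the gas phase, and beside it stands a 23.7 kcal/mol barrier in electronic energy above the complex of the two partners at ωB97M-V/def2-TZVP//B3LYP-D3(BJ)/def2-SVP in the gas phase. Where on the path does the transition state lie? The transition state lies at 45% of the stretch of the path in which the bonds change. And how far have the bond changes come at that point? Judged by how far the bond changes have come at the transition state, 37% on average (under 40% early, over 60% late), the transition state is early; the per cent of the stretch says where it lies on the way, which is another measure. Along the path the bonds change in one stage.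

On the product side of the transition state, attention returns to N6-C1 and N7-C5. 96% of the way along the stretch of the path in which the bonds change, the electronic energy at B3LYP-D3(BJ)/def2-SVP in the gas phase lies 10.6 kcal/mol below the complex of the two partners; N6-C1 measures 1.64 Å (bond order 0.86), N7-C5 measures 1.53 Å (0.96). At 96% of that stretch the path is not yet at its end: the energy there lies 10.0 kcal/mol above the minimum at the product end of the path. The step has a -20.6 kcal/mol reaction energy in electronic energy between the minima at the two ends of the path at B3LYP-D3(BJ)/def2-SVP in the gas phase.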